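The forecaster could see the structures and the bonds that change, and it could see no number of any calculation. The step as drawn is `[BH3-:7][NH3+:5].CCCC[C:4](C)=[O:8]>>[BH2:7][NH2:5].CCCC[C@@H:4](C)[OH:8]`. As drawn, from left to right, this step is a transfer of two hydrogens from an amine borane to a carbonyl group.

Which atoms are in play? Partner A is `[BH3-:7][NH3+:5]`, which bears N5, H7, H5 and B7, and partner B is `CCCC[C:4](C)=[O:8]`, which bears C4 and O8. As drawn, B7 and N5 are bonded to each other, with a formal negative charge on B7 and a formal positive charge on N5, and each of these two atoms bears three hydrogens. C4 carries a methyl group and a four-carbon chain besides its double bond to O8. The bonds that form are H5-O8 and H7-C4, and the bonds that break are H5-N5 and B7-H7. C4-O8 drops to a single bond.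

What barrier should such a step have? The forecaster reasoned that the two alkyl groups on C4 would donate electron density into that carbon and make it less electrophilic than an aldehyde carbon. It thought that these groups would also stand in the way of the hydrogen coming from boron. It reasoned that both effects would push the barrier up relative to a simple aldehyde.

What should the transition state look like? The forecaster expected the transfer to carbon to be the harder event and to lead. B7-H7 should be stretched at that point, and H5-O8 should still be long. The hydrogen on N5 should have hardly begun to move. The forecaster pictured the hydride partway across and the proton lagging, and it concluded that the transition state would be central.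

The next question is the energy of the step. What follows is electronic energy at ωB97M-V/def2-TZVP on geometries from B3LYP-D3(BJ)/def2-SVP in the gas phase wherever nothing else is named, with each barrier counted from the separated molecules. The overall balance of the step in the calculation is a reaction energy in electronic energy between the separate, relaxed molecules of the two sides at ωB97M-V/def2-TZVP//B3LYP-D3(BJ)/def2-SVP in the gas phase that comes to -18.4 kcal/mol. The climb on the way there comes out as a 6.7 kcal/mol barrier in electronic energy above the separated molecules at ωB97M-V/def2-TZVP//B3LYP-D3(BJ)/def2-SVP in the gas phase. The blind forecast of 25.0 kcal/mol for the barrier in electronic energy above the separated molecules at ωB97M-V/def2-TZVP//B3LYP-D3(BJ)/def2-SVP in the gas phase lies 18.3 kcal/mol over the calculated value.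

What is the geometry at the top of that climb? The optimised saddle point has a single imaginary frequency of 948i cm-1. For the oxygen side, the path runs to an H5-O8 distance of 0.97 Å at the product end of the path, and the optimised structure has an H5-O8 distance of 1.30 Å at the transition state. The forecast of 1.50 Å for H5-O8 is 0.20 Å longer than the calculated value. For the boron side, the path starts from a B7-H7 distance of 1.23 Å at the reactant end of the path, and the optimised structure shows a B7-H7 distance of 1.36 Å at the transition state. The forecast of 1.38 Å for B7-H7 is 0.02 Å longer than the calculated value and counts as a hit. The two remaining bonds stand at an H5-N5 distance of 1.18 Å and an H7-C4 distance of 1.41 Å.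

What does it cost the two partners to reach this geometry? The electronic distortion energy of partner A at B3LYP-D3(BJ)/def2-SVP in the gas phase, 23.5 kcal/mol, is larger than that of partner B, 16.8 kcal/mol. Against that cost the calculation sets an electronic interaction energy of -39.2 kcal/mol between the two distorted partners at the transition state at B3LYP-D3(BJ)/def2-SVP in the gas phase. As for the frontier orbitals of the pair, the gap from the HOMO of partner A to the LUMO of partner B at B3LYP-D3(BJ)/def2-SVP, 7.0 eV, and the gap from the HOMO of partner B to the LUMO of partner A at B3LYP-D3(BJ)/def2-SVP, 6.9 eV, are about the same.

How far have the bonds come at this point? By bond order is meant the Wiberg bond order in the IAO basis, by charge the IAO charge, at B3LYP-D3(BJ)/def2-SVP. Along the path the bonds change in one stage, and along the path H5-O8 and H5-N5 change together. H5-O8 has covered 36% of the way to its product bond order at the transition state, and H5-N5 has covered 35% of the way to its product bond order. H7-C4 has covered 43% of the way to its product bond order, and B7-H7 has covered 46% of the way to its product bond order. The two bonds between the heavy atoms show C4-O8 with a bond order of 1.33 and B7-N5 with a bond order of 0.93. The four forming and breaking bonds have made 40% of their change in bond order on average. The blind forecast that the transition state would be central does not hold: this is an early transition state.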